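I start with what is drawn. The two molecules are `c1ccc([N-:3][N+:8]#[CH:7])cc1` and `CC/[CH:1]=[CH:6]/C`. In the phenyl-bearing molecule, C7 carries a single hydrogen and N3 carries the phenyl ring. N8 sits between them and carries no group at all. In the alkene, C1 and C6 share the double bond. C1 carries an ethyl group. C6 carries a methyl group. Each alkene carbon also keeps one hydrogen.

Now the bonds. C7 and N3 are the two reacting ends of the phenyl-bearing molecule. C1 and C6 are the two reacting ends of the alkene. Each end must find a partner, and I count two ways to pair them.

Path 2 is the pairing `c1ccc([N-:3][N+:8]#[CH:7])cc1.CC/[CH:1]=[CH:6]/C>>CC[C@@H:1]1[CH:7]=[N:8][N:3](c2ccccc2)[C@H:6]1C`. Here C7-C1 forms and N3-C6 forms. Path 1 is the other pairing, `c1ccc([N-:3][N+:8]#[CH:7])cc1.CC/[CH:1]=[CH:6]/C>>CC[C@H:1]1[N:3](c2ccccc2)[N:8]=[CH:7][C@@H:6]1C`. Here C7-C6 forms and N3-C1 forms. On either path two bonds form, C1-C6 drops to a single bond, and C7-N8 drops from a triple to a double bond. Both products hold a five-membered ring. I write them down: `CC[C@@H:1]1[CH:7]=[N:8][N:3](c2ccccc2)[C@H:6]1C` for path 2 and `CC[C@@H:1]1[C@@H:6](C)[CH:7]=[N:8][N:3]1c1ccccc1` for path 1. In the path 2 product the ethyl group stands on the ring carbon bonded to C7. In the path 1 product it stands on the ring carbon bonded to N3. That is the whole fork.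

What would one predict from the drawings alone? The forecaster reasoned that C1 and C6 would be near twins in their electronic character. It judged that neither orientation would gain anything from the orbitals. The forecaster argued that the choice would then come down to the room around each new bond. It thought that ethyl would take slightly more room than methyl. It thought that the phenyl ring on N3 would project toward the neighbouring alkene group, while C7 would carry only its hydrogen. The forecaster reasoned that path 2 would be marginally less tight, since it would set ethyl beside C7 and methyl beside N3. The forecaster expected that the two barriers would come out close together, with path 2 slightly favoured.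

What follows is electronic energy at ωB97M-V/def2-TZVP on geometries from B3LYP-D3(BJ)/def2-SVP in the gas phase, with each barrier counted from the separated molecules, wherever nothing else is named. Now the two barriers. The blind forecast that the two barriers would come out about the same holds: the barrier in electronic energy above the separated molecules at ωB97M-V/def2-TZVP//B3LYP-D3(BJ)/def2-SVP in the gas phase on path 1, 8.0 kcal/mol, and that on path 2, 7.9 kcal/mol, are about the same.

I go to the saddle points, path 2 to begin with. There the reacting atoms C7, N8, N3, C6 and C1 form a ring of five atoms. The optimised structure has 2.29 Å for C7-C1 and 2.52 Å for N3-C6 at the transition state of path 2. I move to path 1. Its reacting atoms C7, N8, N3, C1 and C6 also form a ring of five atoms. Its saddle point shows 2.30 Å for C7-C6 and 2.50 Å for N3-C1 at the transition state of path 1.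

Next come the bonds themselves. The bond orders are of Wiberg's kind, in the IAO basis, at B3LYP-D3(BJ)/def2-SVP. On position along the path, the transition state is early in both paths. I set the two saddle points side by side. The two paths are about the same in the mean share of their change in bond order that the two forming bonds have made and the synchronicity, all at the transition state.

Now the far end of each path. Both products carry the ethyl and methyl groups on neighbouring ring carbons. The reaction energy in electronic energy between the separate, relaxed molecules of the two sides at ωB97M-V/def2-TZVP//B3LYP-D3(BJ)/def2-SVP in the gas phase on path 1, -69.1 kcal/mol, and that on path 2, -69.1 kcal/mol, are about the same.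

One more look at the two barriers. The barrier in electronic energy above the separated molecules at B3LYP-D3(BJ)/def2-SVP in the gas phase on path 1, 4.2 kcal/mol, and that on path 2, 4.0 kcal/mol, are about the same.

I finish with the gap. The barrier in electronic energy above the separated molecules at ωB97M-V/def2-TZVP//B3LYP-D3(BJ)/def2-SVP in the gas phase of path 2 and that of path 1 lie 0.1 kcal/mol apart, which counts as about the same. Path 2 and path 1 lie too close to name a winner.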